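Student: What does the transition state of this step look like, and how high is its barrier: `Fc1ccc([C:9]#[N+:5][CH2-:1])cc1.CCOC(=O)[C:8]#[CH:7]>>CCOC(=O)[C:8]1=[CH:7][C:9](c2ccc(F)cc2)=[N:5][CH2:1]1`?

Tutor: You asked two things, and we can take them patiently, one at a time. Let us begin where a forecaster begins, with nothing but the structures to look at. The forecaster thought of C1 as a weakly stabilized carbanion, and it reasoned that the ester group should pull electron density out of the alkyne.

As drawn, from left to right, this step is a 1,3-dipolar cycloaddition of a nitrile ylide to an alkyne.

Partner A is `[CH2-:1][N+:5]#[C:9]c1ccc(F)cc1`, which bears C1, N5 and C9, and partner B is `[CH:7]#[C:8]C(=O)OCC`, which bears C7 and C8.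

Now read the drawing with care. In partner A, N5 links C1 to C9, and C9 carries the aryl group. In partner B, the ester group stands on C8 and a hydrogen stands on C7. Two bonds form, C9-C7 and C1-C8. The product is a ring of five atoms.

Back to the forecaster. It expected a strong interaction between the high-lying filled orbital of partner A and the low-lying empty orbital of partner B. The forecaster concluded that this should mean a low barrier and an early transition state. It pictured both forming bonds as still long at that point. The forecaster reasoned that C9 would have carbene-like character. It also reasoned that the empty orbital of the alkyne would be largest at C7. It expected C9-C7 to be the shorter bond at the transition state and C1-C8 to be the longer one.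

Now leave the forecast behind and turn to the calculation, beginning with your question about the energy. Unless the sentence names something else, read every energy as electronic energy at ωB97M-V/def2-TZVP on geometries from B3LYP-D3(BJ)/def2-SVP in the gas phase and every barrier as measured from the separated molecules. A first figure is a barrier of 3.6 kcal/mol above the separated molecules, in electronic energy at B3LYP/6-31G(d)//B3LYP-D3(BJ)/def2-SVP in the gas phase. The climb you asked about comes out as a barrier of 2.2 kcal/mol above the separated molecules, in electronic energy at ωB97M-V/def2-TZVP//B3LYP-D3(BJ)/def2-SVP in the gas phase. The blind forecast of 6.0 kcal/mol for the barrier in electronic energy above the separated molecules at ωB97M-V/def2-TZVP//B3LYP-D3(BJ)/def2-SVP in the gas phase turned out 3.8 kcal/mol too high. Over the whole step, the calculation gives a reaction energy of -102.8 kcal/mol between the separate, relaxed molecules of the two sides, in electronic energy at ωB97M-V/def2-TZVP//B3LYP-D3(BJ)/def2-SVP in the gas phase.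

What does it cost to bring the two molecules into shape? Reshaping one molecule takes an electronic distortion energy of partner A of 6.2 kcal/mol at B3LYP-D3(BJ)/def2-SVP in the gas phase. Reshaping the other takes an electronic distortion energy of partner B of 4.4 kcal/mol at B3LYP-D3(BJ)/def2-SVP in the gas phase. Against these stands an electronic interaction energy of -12.3 kcal/mol between the two distorted partners at the transition state at B3LYP-D3(BJ)/def2-SVP in the gas phase.

Your second question concerns the structure, and the finished ring gives us a scale: it carries C9-C7 at 1.48 Å at the product end of the path and C1-C8 at 1.50 Å. At the saddle point, the optimised structure has C9-C7 at 2.36 Å at the transition state. The forecast of 2.15 Å for C9-C7 turned out 0.21 Å too short. Across the other side of the forming ring, we find C1-C8 at 2.70 Å. The forecast of 2.55 Å for C1-C8 turned out 0.15 Å too short, which counts as a hit.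

Lengths are one measure of progress, and electrons give us another. Bond orders are Wiberg bond orders in the IAO basis and charges are IAO charges, at B3LYP-D3(BJ)/def2-SVP. The new bonds appear as C9-C7 with a bond order of 0.24 at the transition state and C1-C8 with a bond order of 0.12. Two existing bonds appear as C7-C8 with a bond order of 2.60 and C1-N5 with a bond order of 1.54. The two forming bonds have made 15% of their change in bond order on average, and the calculation gives a synchronicity of 0.71 at the transition state. The path has a single stage. On the position of the transition state along that path, the blind forecast that the transition state would be early holds: the transition state is early.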